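The question is how high the barrier of `FC(F)(F)[CH2:9]/[CH:4]=[CH:8]\[CH:3]=[CH:5]\F>>FC(F)(F)/[CH:9]=[CH:4]/[CH:8]=[CH:3]\[CH2:5]F` stands and on what that number depends.

C9 is a saturated carbon that bears the trifluoromethyl group and H9. Its neighbour C4 belongs to the diene C4, C8, C3, C5, and the terminal carbon C5 bears a fluorine. As drawn, from left to right, this step is a [1,5]-sigmatropic hydrogen shift. The H9-C9 bond breaks and the H9-C5 bond forms. C9-C4 rises to a double bond, C8-C3 rises to a double bond, C4-C8 drops to a single bond and C3-C5 drops to a single bond.

The forecaster reasoned from the unsubstituted parent shift across a pentadiene. It expected that the substituents would not bring that barrier down much. The forecaster reasoned that the trifluoromethyl group would pull electron density from the bond being broken and would give the transition state no help. The fluorine on the carbon that turns tetrahedral should offer little help either. The barrier should therefore stand a little above the parent value. For the energy of the step, the forecaster reasoned that fluorine would suffer a small loss on moving from a vinylic position to a saturated carbon. It thought that the trifluoromethyl group would pay a mild penalty on moving from a saturated carbon to a vinylic one. Both changes should point the same way, so the product should lie somewhat above the reactant.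

What follows is electronic energy at ωB97M-V/def2-TZVP on geometries from B3LYP-D3(BJ)/def2-SVP in the gas phase, with each barrier counted from the reactant at its lowest located minimum, wherever nothing else is named. The calculation finds a barrier of 39.9 kcal/mol at ωB97M-V/def2-TZVP//B3LYP-D3(BJ)/def2-SVP in the gas phase, in electronic energy, above the reactant at its lowest located minimum. The blind forecast of 38.0 kcal/mol for the barrier in electronic energy above the reactant at its lowest located minimum at ωB97M-V/def2-TZVP//B3LYP-D3(BJ)/def2-SVP in the gas phase lies 1.9 kcal/mol under the calculated value and counts as a hit.

The same saddle point can be quoted in other kinds of energy. Zero-point energy comes next and brings a barrier of 36.7 kcal/mol at ωB97M-V/def2-TZVP//B3LYP-D3(BJ)/def2-SVP in the gas phase, in electronic energy with zero-point energy, above the reactant at its lowest located minimum. Enthalpy gives a barrier of 36.2 kcal/mol at ωB97M-V/def2-TZVP//B3LYP-D3(BJ)/def2-SVP in the gas phase, in enthalpy, above the reactant at its lowest located minimum. Free energy then stands at a barrier of 37.7 kcal/mol at ωB97M-V/def2-TZVP//B3LYP-D3(BJ)/def2-SVP in the gas phase, in free energy (harmonic, 1 atm), above the reactant at its lowest located minimum.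

The treatment of low modes after Grimme gives each vibration an entropy between that of a harmonic oscillator and that of a free rotor, the closer to the rotor the softer the vibration, while zero-point energy and enthalpy stay harmonic. That treatment yields a barrier of 37.4 kcal/mol at ωB97M-V/def2-TZVP//B3LYP-D3(BJ)/def2-SVP in the gas phase, in free energy (low modes after Grimme, 1 atm), above the reactant at its lowest located minimum.

The standard state is the remaining choice. One case is a barrier of 37.7 kcal/mol at ωB97M-V/def2-TZVP//B3LYP-D3(BJ)/def2-SVP in the gas phase, in free energy (harmonic, 1 M), above the reactant at its lowest located minimum. The other is a barrier of 37.4 kcal/mol at ωB97M-V/def2-TZVP//B3LYP-D3(BJ)/def2-SVP in the gas phase, in free energy (low modes after Grimme, 1 M), above the reactant at its lowest located minimum.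

The count can also start elsewhere. The path itself begins at a minimum of its own, and from there the climb is a barrier of 37.4 kcal/mol at ωB97M-V/def2-TZVP//B3LYP-D3(BJ)/def2-SVP in the gas phase, in electronic energy, above the minimum at the reactant end of the path.

Now to where the step leads. The step has a 4.2 kcal/mol reaction energy at ωB97M-V/def2-TZVP//B3LYP-D3(BJ)/def2-SVP in the gas phase, in electronic energy, between the reactant and the product, each at its lowest located minimum. The blind forecast of 3.0 kcal/mol for the reaction energy in electronic energy between the reactant and the product, each at its lowest located minimum at ωB97M-V/def2-TZVP//B3LYP-D3(BJ)/def2-SVP in the gas phase lies 1.2 kcal/mol under the calculated value and counts as a hit. The path has a 3.4 kcal/mol reaction energy at ωB97M-V/def2-TZVP//B3LYP-D3(BJ)/def2-SVP in the gas phase, in electronic energy, between the minima at the two ends of the path. The path also has a 4.1 kcal/mol reaction energy at B3LYP-D3(BJ)/def2-SVP in the gas phase, in electronic energy, between the minima at the two ends of the path.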